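Problem as set: `C/[CH:1]=[C:4](/N)[C:8](=O)[C:6](N)=O>>C[C@@H:1]1[C:8](=O)[C@:4]1(N)[C:6](N)=O`. The open-chain reactant `C/[CH:1]=[C:4](/N)[C:8](=O)[C:6](N)=O` gives the three-membered-ring ketone `C[C@@H:1]1[C:8](=O)[C@:4]1(N)[C:6](N)=O`. How high is the barrier, and how long are C8-C1, C6-C4 and C8-C6 at the transition state? Convention for the answer: unless something else is named, an energy here is an electronic energy at B3LYP-D3/TZVP in the gas phase, and a barrier is counted from the reactant as the data set optimised it on its own. The energies are the RGD1 data set's own, at B3LYP-D3/TZVP; the set assigned the saddle point to this reaction with a trained classifier and reports no path followed from it at a DFT level; bond orders and charges are ours, at B3LYP-D3(BJ)/def2-SVP on the data set's geometries.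

Solution, beginning with the drawn structures. In the reactant C1 is double-bonded to C4, C4 carries the amino group and the ketone carbon C8, and C8 carries the amide carbon C6. In the product C1, C4 and C8 make a three-membered ring, and C6 sits on C4. So C8-C1 forms, C6-C4 forms and C8-C6 breaks, while C4-C1 drops to a single bond. The four reacting atoms C1, C4, C6 and C8 form a four-membered ring at the saddle point. Two things happen in one step: a ring closure and a shift of the amide group from C8 to C4.

What would one guess without numbers? The forecaster reasoned that the amino group on C4 makes C1 nucleophilic, so that C1 could bend back onto C8. The forecaster thought that C4 would then take on iminium character and invite C6 over. It reasoned that the ketone oxygen and the amino group should take up the developing charges and soften the cost. The forecaster argued that closing a small ring with a carbonyl carbon in it should still be expensive, and that the bridging amide carbon should give up bonding. For the geometry, the forecaster expected C8-C1 to be a stretched partial bond at the saddle point. The forecaster pictured C6 bridged between C8 and C4, so C8-C6 should be stretched to a partial bond as well.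

Now the energy question. The calculation gives a barrier of 77.4 kcal/mol in electronic energy at B3LYP-D3/TZVP in the gas phase (above the reactant as the data set optimised it on its own). On the height of the climb: the blind forecast of 38.0 kcal/mol for the barrier in electronic energy at B3LYP-D3/TZVP in the gas phase (above the reactant as the data set optimised it on its own) came out 39.4 kcal/mol too low. For the balance between the two sides the calculation gives a reaction energy of 30.1 kcal/mol in electronic energy at B3LYP-D3/TZVP in the gas phase (between the molecules of the two sides, each as the data set optimised it on its own). The way back from the ring ketone has a reverse barrier of 47.3 kcal/mol in electronic energy at B3LYP-D3/TZVP in the gas phase (above the product as the data set optimised it on its own).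

Next the geometry question. The calculated saddle point shows lengths of 1.56 Å for C8-C1 and 2.33 Å for C6-C4 and 2.06 Å for C8-C6 at the transition state. On the ring bond: the forecast of 2.05 Å for C8-C1 came out 0.49 Å too long. On the bond that the amide carbon gives up: the forecast of 2.00 Å for C8-C6 came out 0.06 Å too short, which counts as a hit.

How far has each bond come? A note on definitions: the bond orders are of Wiberg's kind, in the IAO basis and the charges are IAO charges, at B3LYP-D3(BJ)/def2-SVP on the data set's geometries. For the ring closure, C8-C1 has made 84% of its change in bond order at the transition state. For the amide shift, C8-C6 has made 62% of its change in bond order, and C6-C4 has made 18% of its change in bond order. For the fourth bond of the list the calculation gives a bond order of 0.98 for C4-C1. To compare the two new bonds: the bond order of C6-C4 at the transition state, 0.17, is smaller than that of C8-C1, 0.83. The calculation also gives a synchronicity of 0.66 at the transition state. On average over the bonds, on average the three forming and breaking bonds stand at 55% of their change in bond order at the transition state, and this is a central transition state.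

Where does the charge sit among the four atoms? The calculation puts a charge of -0.17 e on C1 at the transition state and a charge of 0.34 e on C6.

Answer: a barrier of 77.4 kcal/mol in electronic energy at B3LYP-D3/TZVP in the gas phase (above the reactant as the data set optimised it on its own); C8-C1 at 1.56 Å and C6-C4 at 2.33 Å and C8-C6 at 2.06 Å at the transition state.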